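Start with the drawing: `CS[c:5]1o[cH:1][cH:3][cH:4]1.FC(F)[CH:8]=[O:7]>>CS[C@@:5]12O[C@@H:1]([CH:3]=[CH:4]1)[O:7][C@@H:8]2C(F)F`. The furan `CS[c:5]1[cH:4][cH:3][cH:1]o1` carries a methylthio group on C5, while C1, on the other side of the ring oxygen, bears only hydrogen. The aldehyde brings in C8 and O7. Two bonds form, C5-C8 and C1-O7. In the drawn product, C5-C4 and C3-C1 drop to single bonds, C4-C3 rises to a double bond, and C8-O7 drops to a single bond. The one thing changed is the group on C8, an atom that gains a bond: the difluoromethyl aldehyde `O=CC(F)F` in one member, the 2-chlorophenyl aldehyde `O=Cc1ccccc1Cl` in the other.

The forecaster reasoned that the barrier would depend chiefly on the electrophilicity of C8. The two fluorines should pull on C8 from the neighbouring carbon and make the carbonyl a stronger acceptor. The forecaster thought the aryl aldehyde would start out stabilized by conjugation with its ring, and that this conjugation would be partly lost as C8 pyramidalized. It also expected the ortho chlorine to twist the ring. It judged that any pull from the chlorine would weigh less than the lost conjugation. The forecaster concluded that the difluoromethyl member would have the lower barrier, and it guessed a figure for the gap.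

For the energies here, the level is ωB97M-V/def2-TZVP//B3LYP-D3(BJ)/def2-SVP in the gas phase, the energies are given in electronic energy and a barrier is counted from the separated molecules, unless something else is named. The members are compared by their exo transition states, and the endo ones are left out. On the two barriers, the blind forecast that the difluoromethyl member would have the lower barrier holds: the barrier in electronic energy above the separated molecules at ωB97M-V/def2-TZVP//B3LYP-D3(BJ)/def2-SVP in the gas phase for the 2-chlorophenyl member, 24.7 kcal/mol, is higher than that for the difluoromethyl member, 21.2 kcal/mol. The blind forecast of 4.0 kcal/mol for the gap by which the difluoromethyl member would lie below the other, both barriers taken in electronic energy above the separated molecules at ωB97M-V/def2-TZVP//B3LYP-D3(BJ)/def2-SVP in the gas phase, came out 0.5 kcal/mol too large, which counts as a hit. Going from the 2-chlorophenyl aldehyde to the difluoromethyl aldehyde on the same furan, the barrier in electronic energy above the separated molecules at ωB97M-V/def2-TZVP//B3LYP-D3(BJ)/def2-SVP in the gas phase of the difluoromethyl member lies 3.5 kcal/mol below that of the 2-chlorophenyl member.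

Now the transition states, where bond orders are Wiberg bond orders in the IAO basis, at B3LYP-D3(BJ)/def2-SVP. The bond to ask about at the changed carbon is C5-C8. C5-C8 has covered 53% of the way to its product bond order at the transition state of the 2-chlorophenyl member, and C5-C8 has covered 58% of the way to its product bond order at the transition state of the difluoromethyl member. Then C1-O7 closes the bridge through the carbonyl oxygen. The share of its change in bond order that C1-O7 has made at the transition state of the 2-chlorophenyl member, 57%, is larger than that at the transition state of the difluoromethyl member, 45%. Within one member, C1-O7 and C5-C8 are about equally far along at the transition state of the 2-chlorophenyl member. Now the pair of forming bonds. The mean share of their change in bond order that the two forming bonds have made at the transition state of the 2-chlorophenyl member, 55%, and that at the transition state of the difluoromethyl member, 52%, are about the same. On how evenly the two bonds change, the synchronicity at the transition state of the difluoromethyl member, 0.88, is smaller than that at the transition state of the 2-chlorophenyl member, 0.96. The transition state is central in both members. As for where the step ends, the reaction energy in electronic energy between the separate, relaxed molecules of the two sides at ωB97M-V/def2-TZVP//B3LYP-D3(BJ)/def2-SVP in the gas phase for the 2-chlorophenyl member, 1.8 kcal/mol, is higher than that for the difluoromethyl member, -5.6 kcal/mol. For the same pair, the barrier in electronic energy above the separated molecules at B3LYP-D3(BJ)/def2-SVP in the gas phase for the difluoromethyl member, 18.3 kcal/mol, is lower than that for the 2-chlorophenyl member, 22.7 kcal/mol.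

Does the barrier go along with the share of its bond order change that C1-O7 has made at the transition state?

In this pair the lower barrier in electronic energy above the separated molecules at ωB97M-V/def2-TZVP//B3LYP-D3(BJ)/def2-SVP in the gas phase goes with the smaller share of its change in bond order that C1-O7 has made at the transition state.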